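Question: what does "the barrier" of the cycloaddition of `Brc1ccco1` with `C=C(F)C(=O)OC` mean, and how high is it in each way of counting?

Start from the groups on the reacting atoms. In the five-membered ring of `Br[c:7]1o[cH:9][cH:5][cH:6]1`, C7 bears the bromine and C9 a hydrogen, and both are bonded to the ring oxygen. In `COC(=O)[C:8](F)=[CH2:2]`, C8 bears the fluorine and the ester group, and C2 is a methylene end. C7-C8 forms and C9-C2 forms, which gives `COC(=O)[C@@:8]1(F)[C@@:7]2(Br)O[C@H:9]([CH:5]=[CH:6]2)[CH2:2]1`. C6-C5 rises to a double bond, while C7-C6, C9-C5 and C8-C2 drop to single bonds. The reacting atoms form a ring of six atoms at the saddle point, in the exo shape, with the ester carbonyl group s-cis to the reacting C8-C2 double bond.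

The forecaster reasoned that the ester group makes the alkene ready to react with a reluctant ring diene. It reasoned that C7 and C8 both end up without hydrogen and joined to each other, so the climb should be that of a demanding partner. For the reaction energy the forecaster argued that what the ring gives up would offset the gain of two single bonds for two double bonds. It expected some help from the fluorine moving to a saturated carbon.

The convention comes next: barriers are counted from the separated molecules; unless something else is named they are given in electronic energy, in the gas phase, at ωB97M-V/def2-TZVP//B3LYP-D3(BJ)/def2-SVP. For this saddle point the calculation finds a barrier in electronic energy above the separated molecules at ωB97M-V/def2-TZVP//B3LYP-D3(BJ)/def2-SVP in the gas phase that comes to 19.7 kcal/mol. On the height, the blind forecast of 21.0 kcal/mol for the barrier in electronic energy above the separated molecules at ωB97M-V/def2-TZVP//B3LYP-D3(BJ)/def2-SVP in the gas phase lies 1.3 kcal/mol over the calculated value and counts as a hit. The blind forecast of -13.0 kcal/mol for the reaction energy in electronic energy between the separate, relaxed molecules of the two sides at ωB97M-V/def2-TZVP//B3LYP-D3(BJ)/def2-SVP in the gas phase lies 2.8 kcal/mol over the calculated value.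

Now the kind of energy. With zero-point energy, going from electronic energy to electronic energy with zero-point energy at B3LYP-D3(BJ)/def2-SVP in the gas phase moves the barrier, counted from the separated molecules, by 1.0 kcal/mol, which counts as about the same. For the enthalpy, going from electronic energy to enthalpy at B3LYP-D3(BJ)/def2-SVP in the gas phase moves the barrier, counted from the separated molecules, by 0.5 kcal/mol, which counts as about the same. The free energy is another matter: the same saddle point has a barrier in free energy (harmonic, 1 atm) above the separated molecules at ωB97M-V/def2-TZVP//B3LYP-D3(BJ)/def2-SVP in the gas phase that comes to 34.3 kcal/mol. With the low modes treated after Grimme one obtains a barrier in free energy (low modes after Grimme, 1 atm) above the separated molecules at ωB97M-V/def2-TZVP//B3LYP-D3(BJ)/def2-SVP in the gas phase that comes to 34.8 kcal/mol. The standard state of a free energy for dissolved species is a fixed concentration of one mole per litre for each species, in place of a fixed gas pressure. Counted that way, the result is a barrier in free energy (harmonic, 1 M) above the separated molecules at ωB97M-V/def2-TZVP//B3LYP-D3(BJ)/def2-SVP in the gas phase that comes to 32.4 kcal/mol.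

Finally the level of theory: keeping the structures of the saddle point and of the minima on both sides as B3LYP-D3(BJ)/def2-SVP gave them, the barrier in electronic energy above the separated molecules in the gas phase is 14.8 kcal/mol at B3LYP-D3(BJ)/def2-SVP, 24.1 kcal/mol at B3LYP/6-31G(d), 11.9 kcal/mol at PBE0-D3(BJ)/def2-SVP, 18.4 kcal/mol at ωB97X-D/def2-SVP and 19.7 kcal/mol at ωB97M-V/def2-TZVP.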